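How high is the barrier for `N[CH2:8][CH:5](O)[CH2:2][O:1]O>>N[CH2:8][CH2:2][CH:5](O)[O:1]O`, and what does its transition state look like?

Let us begin with what the forecaster could see, and what not. The forecaster saw the two structures and the list of bonds that change. It saw no energy, no length and no bond order from the calculation. You can stand where it stood, with a pencil and the drawing, so let us read the structures before anything else.

In the reactant the amino nitrogen is bonded to C8, C8 to C5, and C5 to C2. C5 also carries the hydroxyl oxygen, and C2 carries O1, which is joined to the second oxygen of the hydroperoxy group. In the product C8 is bonded to C2, C2 and C5 stay joined, and C5 carries both the hydroxyl oxygen and O1. So C2-C8 and C5-O1 form, while C5-C8 and C2-O1 break. The two substituents have traded carbons.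

Now the reasoning that came from this drawing. The forecaster pictured a ring of four atoms, C2, C5, O1 and C8, in which all four bonds would change at once. It reasoned that an exchange of this kind was disfavoured by orbital symmetry. Both migrating groups would have to bridge at the same moment, and that moment would find the old bonds largely broken and the new ones poorly developed. The hydroxyl group on C5 should help a little with positive charge at that carbon. The weak oxygen-oxygen bond behind O1 should make that oxygen a reasonable migrating group. The forecaster concluded that these effects would take off some energy and would stop short of a low-energy path. The forecaster reasoned that bond breaking and bond making would stand in near balance. The forecaster concluded that the transition state would be central. The two partial bonds to O1 should be long and close to equal, with the breaking C2-O1 slightly the longer of the pair.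

Now we can turn to the numbers and take them one at a time. Before any energy, a word of bookkeeping: energies are given in electronic energy at ωB97M-V/def2-TZVP//B3LYP-D3(BJ)/def2-SVP in the gas phase, unless something else is named, and a barrier is counted from the minimum at the reactant end of the path. Your first question was the height. For this exchange the calculation gives a barrier of 98.2 kcal/mol in electronic energy above the minimum at the reactant end of the path at ωB97M-V/def2-TZVP//B3LYP-D3(BJ)/def2-SVP in the gas phase. The blind forecast of 58.0 kcal/mol for the barrier in electronic energy above the minimum at the reactant end of the path at ωB97M-V/def2-TZVP//B3LYP-D3(BJ)/def2-SVP in the gas phase lies 40.2 kcal/mol under the calculated value. The step as a whole comes with a reaction energy of -3.8 kcal/mol in electronic energy between the minima at the two ends of the path at ωB97M-V/def2-TZVP//B3LYP-D3(BJ)/def2-SVP in the gas phase.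

Your second question was the transition state, and the motion of the atoms there is a good place to start. The saddle point has a single imaginary frequency of 796i cm-1, and the path runs in one stage. Within that motion, of the stretching of the four forming and breaking bonds in the imaginary mode, C2-C8 makes up 33%.

Next come the distances, two at O1 and two at C8. Take the contact between O1 and C5, with a C5-O1 distance of 1.43 Å at the product end of the path and a C5-O1 distance of 2.31 Å at the transition state. The forecast of 2.00 Å for C5-O1 is 0.31 Å shorter than the calculated value. For C2-O1 the path goes from a C2-O1 distance of 1.42 Å at the reactant end of the path to a C2-O1 distance of 2.13 Å at the transition state. The forecast of 2.05 Å for C2-O1 is 0.08 Å shorter than the calculated value and counts as a hit. But the guess that C2-O1 would be the longer of the two partial bonds to O1 does not hold: C5-O1 is the longer. Around C8 the optimised structure has a C5-C8 distance of 2.29 Å and a C2-C8 distance of 2.19 Å.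

Distances are one measure, and bond orders are another. One more convention is needed here: by bond order is meant the Wiberg bond order in the IAO basis, by charge the IAO charge, at B3LYP-D3(BJ)/def2-SVP. Of the two bonds that break, the bond order of C5-C8 at the transition state, 0.26, and that of C2-O1, 0.25, are about the same. Of the two bonds that form, the bond order of C5-O1 at the transition state, 0.14, is smaller than that of C2-C8, 0.33.

Now, how far has each bond come? C5-C8 has covered 74% of the way to its product bond order at the transition state, and C2-O1 has covered 76% of the way to its product bond order. C2-C8 has covered 33% of the way to its product bond order, and C5-O1 has covered 13% of the way to its product bond order. The four forming and breaking bonds have made 49% of their change in bond order on average. The blind forecast that the transition state would be central holds: this is a central transition state.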